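What could the forecaster see, and what could it not? It could see the structures and the bonds that change, and it could see no energy and no length. The reaction as drawn is `c1cccc(c1)[C@@H]([N:8](C)C)[C@H]1CO[C@H](OC1)CC.Fc1ccc([CH2:2][Br:9])cc1>>c1cc(ccc1)[C@H]([C@H]1CO[C@@H](CC)OC1)[N+:8](C)([CH2:2]c1ccc(F)cc1)C.[Br-:9]`. In kind, the step is a halide displacement at carbon by a tertiary amine. N8 carries two methyl groups and a carbon that bears a phenyl ring, and that carbon is joined to a six-membered ring with two oxygens. C2 carries Br9 and a para-fluorophenyl ring. N8-C2 forms, C2-Br9 breaks, and in the product N8 bears a positive charge beside a bromide ion.

The forecaster reasoned that two neutral molecules must give an ion pair here. It thought that only the mutual attraction of the growing charges would help, so the step should be a hard one. It expected the benzylic position and the good leaving group to ease the barrier. It expected the substituents on N8 to hinder the approach and to raise the barrier again. From this balance the forecaster inferred one figure for the barrier. It pictured a transition state close to the ion pair. It expected a strongly stretched bond to bromine and a forming bond some distance from its final length.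

Where do the numbers that can test all this come from? Structures and energies come from a neural network potential named OrbMol v2. Values are gas-phase free energy (low modes treated after Grimme, 1 atm and 298 K), counted from the two partners' complex, except where stated.

How far apart are C2 and Br9 in the two pictures? The optimised structures have C2-Br9 measuring 1.96 Å at the start of the path and a C2-Br9 distance of 2.62 Å in the transition state. The guess of 2.50 Å for C2-Br9 proved 0.12 Å too short. What of the other pair of atoms, N8 and C2? The computed geometries give N8-C2 measuring 1.53 Å at the path's end and an N8-C2 distance of 2.00 Å at the saddle. The forecast of 2.05 Å for N8-C2 proved 0.05 Å too long.

A length is one measure. How much bond do these distances stand for? The charges and the Wiberg bond orders are those of GFN2-xTB. The computation gives N8-C2 with a bond order of 0.36 at the saddle point beside C2-Br9 with a bond order of 0.43.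

One quantity remains open: how high is this step? It comes with a 30.5 kcal/mol barrier. The blind forecast of 22.0 kcal/mol for the barrier ended up 8.5 kcal/mol too low. The barrier rests on one starting conformer. The potential imitates ωB97M-V in def2-TZVPD.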